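The forecaster could see two drawn structures and the list of bonds that change; it could see no energy, no length and no charge. The reactant is `CC(C)=C(N)C(O)O` and the product is `CC(C)(O)/C(N)=C/O`, and with labels on the reacting atoms the step reads `C[C:2](C)=[C:9](N)[CH:4](O)[OH:8]>>C[C:2](C)([OH:8])/[C:9](N)=[CH:4]/O`.

What do the drawings alone say? C4 bears two hydroxyl groups, and one of them holds O8. C2 carries two methyl groups, and C9, which lies between C2 and C4, carries the amino group. The bond C2-O8 forms and the bond C4-O8 breaks. C2-C9 drops to a single bond, while C9-C4 rises to a double bond. The reacting atoms C2, C9, C4 and O8 make up a ring of four atoms at the transition state.

How high would the barrier be? The forecaster reasoned that the carbon frame would become cation-like while the bridging oxygen would carry negative charge. It reasoned that the remaining hydroxyl group on C4 and the two methyl groups on C2 would stabilise both ends of that frame. The amino group on C9 was thought to help to a smaller degree. With no solvent around the separated charges, the forecaster expected a barrier that these substituents would still pull down.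

Where would the transition state lie, and how long would the two bonds to oxygen be? The forecaster judged reactant and product to be close in energy, so it expected a central transition state. It expected O8 to stand at nearly equal distances from the two carbons, and it guessed that O8 would stay somewhat closer to C4.

Now the geometry of the saddle point. In the optimised structure the forming bond appears as C2-O8 measuring 2.21 Å at the transition state. The forecast of 2.05 Å for C2-O8 is 0.16 Å shorter than the calculated value.

The breaking bond comes next, with C4-O8 measuring 2.23 Å. On this length, the forecast of 1.95 Å for C4-O8 is 0.28 Å shorter than the calculated value.

What does the climb cost? A word on conventions: barriers are counted from the minimum at the reactant end of the path; unless something else is named they are given in electronic energy, in the gas phase, at ωB97M-V/def2-TZVP//B3LYP-D3(BJ)/def2-SVP. The calculation finds a barrier in electronic energy above the minimum at the reactant end of the path at ωB97M-V/def2-TZVP//B3LYP-D3(BJ)/def2-SVP in the gas phase that comes to 62.8 kcal/mol. The blind forecast of 33.0 kcal/mol for the barrier in electronic energy above the minimum at the reactant end of the path at ωB97M-V/def2-TZVP//B3LYP-D3(BJ)/def2-SVP in the gas phase lies 29.8 kcal/mol under the calculated value.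

How far have the bonds come at that point? For what follows, charges are IAO charges and bond orders are Wiberg bond orders in the IAO basis, at B3LYP-D3(BJ)/def2-SVP. By this count C2-O8 has made 32% of its change in bond order at the transition state, and C4-O8 has made 70% of its change in bond order. Across the pair, on average the two forming and breaking bonds stand at 51% of their change in bond order. As to the place of the saddle point on the path, the blind forecast that the transition state would be central holds: this is a central transition state.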